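I start with the ring in which the bonds change, and I write the step down to find it: `c1coc(/[CH:9]=[CH:2]/[CH:1]=[CH2:3])c1.CC(=O)OC[CH:6]=[O:7]>>CC(=O)OC[C@@H:6]1[C@@H:9](c2ccco2)[CH:2]=[CH:1][CH2:3][O:7]1`. The step drawn here, read from left to right, is a hetero-Diels-Alder reaction of a diene with a heterodienophile.

At the saddle point the reacting atoms form a ring of six atoms: C9, C2, C1, C3, O7 and C6. I walk around it. C9 bears the furan ring. C6 bears the acetoxymethyl group, and O7 is the aldehyde oxygen on C6. C3 is the methylene end of the diene. Two bonds form: C9-C6 on one side of the ring, C3-O7 on the other. C6-O7 drops to a single bond. C9-C2 drops to a single bond, and so does C1-C3. C2-C1 rises to a double bond. The transition state in the calculation is exo, with acetoxymethyl as the reference group.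

Now the level. The saddle point and the minima on both sides were optimised at B3LYP-D3(BJ)/def2-SVP, in the gas phase. Every other level is a single point on those geometries. The structures stay put from here on, and only the level changes. I have two questions. How high is the barrier at this saddle point? How far does that number differ from level to level?

I settle the convention now: unless something else is named, barriers are counted from the separated molecules and given in electronic energy, in the gas phase, at B3LYP-D3(BJ)/def2-SVP.

I take the shifts before the barriers. The basis set comes up for me at the start, with the functional kept. Going from B3LYP-D3(BJ)/def2-SVP to B3LYP-D3(BJ)/6-31G(d)//B3LYP-D3(BJ)/def2-SVP, in electronic energy in the gas phase, moves the barrier, counted from the separated molecules, by 0.6 kcal/mol: the two values count as about the same. Now a different functional on that basis set. Going from B3LYP-D3(BJ)/def2-SVP to M06-2X/6-31G(d)//B3LYP-D3(BJ)/def2-SVP, in electronic energy in the gas phase, raises the barrier, counted from the separated molecules, by 1.1 kcal/mol. That functional stays, with the other basis set in its place. Going from B3LYP-D3(BJ)/def2-SVP to M06-2X/def2-TZVP//B3LYP-D3(BJ)/def2-SVP, in electronic energy in the gas phase, raises the barrier, counted from the separated molecules, by 6.2 kcal/mol. Two levels remain, and both use the basis set of the geometry's own level. I take one of them now. Going from B3LYP-D3(BJ)/def2-SVP to PBE0-D3(BJ)/def2-SVP//B3LYP-D3(BJ)/def2-SVP, in electronic energy in the gas phase, lowers the barrier, counted from the separated molecules, by 1.9 kcal/mol. Then I take the other. Going from B3LYP-D3(BJ)/def2-SVP to ωB97X-D/def2-SVP//B3LYP-D3(BJ)/def2-SVP, in electronic energy in the gas phase, raises the barrier, counted from the separated molecules, by 2.8 kcal/mol.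

Now the barriers themselves, in that order of levels, with the geometry's own level at the head. On the geometries optimised at B3LYP-D3(BJ)/def2-SVP, the saddle point's and those of the minima on both sides, the barrier in electronic energy above the separated molecules in the gas phase comes to 18.9 kcal/mol at B3LYP-D3(BJ)/def2-SVP, 18.3 kcal/mol at B3LYP-D3(BJ)/6-31G(d), 20.0 kcal/mol at M06-2X/6-31G(d), 25.1 kcal/mol at M06-2X/def2-TZVP, 17.0 kcal/mol at PBE0-D3(BJ)/def2-SVP and 21.7 kcal/mol at ωB97X-D/def2-SVP.

One more question remains: how far down do the two sides lie from each other at each level? I keep the order of levels once again. The calculation opens with a -21.7 kcal/mol reaction energy at B3LYP-D3(BJ)/def2-SVP in the gas phase, in electronic energy, between the separate, relaxed molecules of the two sides, and beside it stands a -21.9 kcal/mol reaction energy at B3LYP-D3(BJ)/6-31G(d)//B3LYP-D3(BJ)/def2-SVP in the gas phase, in electronic energy, between the separate, relaxed molecules of the two sides. Then come a -29.3 kcal/mol reaction energy at M06-2X/6-31G(d)//B3LYP-D3(BJ)/def2-SVP in the gas phase, in electronic energy, between the separate, relaxed molecules of the two sides and a -23.2 kcal/mol reaction energy at M06-2X/def2-TZVP//B3LYP-D3(BJ)/def2-SVP in the gas phase, in electronic energy, between the separate, relaxed molecules of the two sides. I close the count with a -29.9 kcal/mol reaction energy at PBE0-D3(BJ)/def2-SVP//B3LYP-D3(BJ)/def2-SVP in the gas phase, in electronic energy, between the separate, relaxed molecules of the two sides and a -29.4 kcal/mol reaction energy at ωB97X-D/def2-SVP//B3LYP-D3(BJ)/def2-SVP in the gas phase, in electronic energy, between the separate, relaxed molecules of the two sides.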